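`C[C:3]1=[C:7](C2CCCC2)[CH2:9][C:1](=[O:2])[CH2:8]1>>C[C:3]([C:7](C1CCCC1)=[CH2:9])=[CH2:8].[C-:1]#[O+:2]`

`CC(C)(C)[C:7]1=[C:3](C)[CH2:8][C:1](=[O:2])[CH2:9]1>>CC(C)(C)[C:7]([C:3](C)=[CH2:8])=[CH2:9].[C-:1]#[O+:2]`

Read from left to right, both reactions drawn here are of one class: each is a cheletropic loss of carbon monoxide from a cyclic ketone to a diene.

The cyclopentyl member and the tert-butyl member share one reacting core. Each starts from a five-membered cyclic ketone whose ring holds one carbon-carbon double bond and two methylene groups. In both, C1 is the carbonyl carbon, double-bonded to O2 and flanked by the methylene carbons C8 and C9. C3 and C7 are the doubly bonded ring carbons, with C3 joined to C8 and C7 joined to C9, and C3 carries a methyl group. Two bonds break in each reaction, C9-C1 and C8-C1, and no bond forms between atoms that were apart. C9-C7 rises to a double bond, C3-C8 rises to a double bond, C1-O2 rises to a triple bond, and C7-C3 drops to a single bond. C1 and O2 end as carbon monoxide. The one group that is changed stands on C7: the cyclopentyl member has a cyclopentyl ring there, and the tert-butyl member has a tert-butyl group, joined through its central carbon. C7 holds neither breaking bond; it is bonded directly to C9, one end of C9-C1. The other product of the cyclopentyl member is a diene with C8 and C9 as methylene ends and the methyl group and cyclopentyl ring on C3 and C7; the tert-butyl member gives the diene with the tert-butyl group on C7.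

Gaps of 1.0 kcal/mol or less are left uncalled; one set of geometries, from B3LYP-D3(BJ)/def2-SVP, serves both levels; the zero of both barriers is the reactant at its lowest located minimum; all barriers here are electronic energies in the gas phase. At M06-2X/def2-TZVP one finds a barrier of 56.3 kcal/mol for the cyclopentyl member and of 58.0 kcal/mol for the tert-butyl member: the two lie 1.7 kcal/mol apart, and the cyclopentyl member has the lower barrier. The cyclopentyl member's barrier stands at 58.7 kcal/mol and the tert-butyl member's at 60.3 kcal/mol at ωB97M-V/def2-TZVP; the gap is 1.6 kcal/mol, and the lower barrier is the cyclopentyl member's. With the change of level the cyclopentyl member's barrier moves by +2.4 kcal/mol and the tert-butyl member's by +2.3 kcal/mol; the gap between the two, counted as the tert-butyl member's barrier less the cyclopentyl member's, changes from +1.7 kcal/mol to +1.6 kcal/mol, by 0.1 kcal/mol. Across 320 counted pairs of 264 reactions in this class, a gap moves by 0.2 kcal/mol in the median where a barrier moves by 2.4 kcal/mol (sizes alone), and by 0.4 kcal/mol or less in eight pairs of ten; the order that is called at M06-2X/def2-TZVP, in 144 pairs, stands at ωB97M-V/def2-TZVP in 123, is turned round in none and is too close to call in 21; the count holds this pair too. Where a further pair of the class comes in, the gap at M06-2X/def2-TZVP stands for the gap at ωB97M-V/def2-TZVP, give or take 0.4 kcal/mol in eight cases of ten; the barriers themselves move at least twice as far: 2.4 kcal/mol in the median against 0.2 kcal/mol; these numbers leave aside how near either level comes to the truth. This pair's own move of the gap, 0.1 kcal/mol, lies within the 0.4 kcal/mol of eight in ten; and the order stands: the lower barrier is the cyclopentyl member's at M06-2X/def2-TZVP and at ωB97M-V/def2-TZVP.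

How often such an estimate holds was counted on some computed cases of the class; for further cases it may hold less often.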